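What sits on the atoms that react? In `CCOC(=O)c1ccc(/[N:6]=[CH:3]/[C:5](C)=[N+:9]=[N-:4])cc1>>CCOC(=O)c1ccc(-[n:6]2[cH:3][c:5](C)[n:9][n:4]2)cc1`, N6 carries a benzene ring with an ethyl ester group para to it, C3 carries one hydrogen, and C5 carries a methyl group.

As drawn, from left to right, this step is a ring closure of an alpha-diazoimine to a 1,2,3-triazole.

How are these atoms linked in the reactant? They form an open chain of five atoms. N6 is doubly bonded to C3, C3 is singly bonded to C5, C5 is doubly bonded to N9, and N9 is doubly bonded to N4, the end atom of the diazo group. N9 bears a formal positive charge and N4 a formal negative charge.

Which bond is new? N6-N4 forms and joins the two ends of the chain, so a five-membered ring closes from N6, C3, C5, N9 and N4.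

What becomes of the bonds along the chain? Written with alternating single and double bonds, the new ring carries no formal charges. In that drawing, N6-C3 drops to a single bond, C3-C5 rises to a double bond, and C5 is singly bonded to N9.

What does each ring atom now bear? N6 bears the benzene ring with its ester group, C3 its hydrogen and C5 its methyl group, while N9 and N4 bear no substituent.

In this class one molecule passes through the saddle point; its barriers here are measured from the minimum at the reactant end of the path, at B3LYP-D3(BJ)/def2-SVP, gas phase, on that level's own geometries and harmonic frequencies.

A barrier with zero-point energy is the electronic barrier plus the change in the energy that vibrations retain at absolute zero.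

-0.2 kcal/mol: that is the correction of this step, whose barrier is 6.7 kcal/mol in electronic energy and 6.5 kcal/mol with zero-point energy.

38 steps of the class are counted: their median correction is -0.2 kcal/mol, and four of five run from -0.3 kcal/mol to -0.1 kcal/mol; this step's correction lies inside that range.

With only the electronic barrier of a further step in hand: take off 0.2 kcal/mol, keep 0.1 kcal/mol as margin; at least four of five counted steps lay inside.

Checked on this step itself: 6.5 kcal/mol from the rule, 6.5 kcal/mol from the calculation, a distance of 0.0 kcal/mol, inside the margin.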